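`CC(=O)/[CH:7]=[N+:8](\C)[CH2-:4].CN(C)[CH:6]=[CH2:2]`

The bonds to be made are C7-C2 and C4-C6, in the reaction as drawn: `CC(=O)/[CH:7]=[N+:8](\C)[CH2-:4].CN(C)[CH:6]=[CH2:2]>>CC(=O)[C@@H:7]1[N:8](C)[CH2:4][C@H:6](N(C)C)[CH2:2]1`. The step drawn here, read from left to right, is a 1,3-dipolar cycloaddition of an azomethine ylide to an alkene.

What does each molecule bring? The ylide `[CH2-:4]/[N+:8](C)=[CH:7]/C(C)=O` has the chain C7, N8, C4. N8 carries a methyl group and a formal positive charge, and it has a double bond to C7. C4 is a methylene end with a formal negative charge. C7 carries one hydrogen and an acetyl group. The alkene `[CH2:2]=[CH:6]N(C)C` has a methylene end, C2, and its other carbon, C6, carries one hydrogen and a dimethylamino group.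

What changes at the alkene? C2-C6 drops to a single bond. C2 ends as a ring methylene carbon, and so does C4.

What does the product look like? In `CC(=O)[C@H:7]1[CH2:2][C@@H:6](N(C)C)[CH2:4][N:8]1C` the atoms C7, N8, C4, C6 and C2 make a five-membered ring. N8 is a neutral amine nitrogen with three single bonds, and the molecule has no formal charge. C7 and C6 are stereocentres, each drawn with a defined configuration.

No structure was relaxed in a solvent model: each such model acts on the gas-phase geometries as they are; every barrier here is an electronic energy at B3LYP-D3(BJ)/def2-SVP; each barrier stands above the separated molecules. This step's barrier is 7.0 kcal/mol in the gas phase and 10.5 kcal/mol in a conductor-like polarizable continuum model of acetonitrile: the change of medium shifts the barrier by +3.5 kcal/mol. In the class as counted, 168 steps, this change of medium moves the barrier by +2.4 kcal/mol in the median; +1.6 kcal/mol to +3.5 kcal/mol covers eight of ten steps; this step is one of the counted; it lies at the upper edge of that span. For a further step that belongs to this class, the barrier in the conductor-like model of acetonitrile is estimated as the one in the gas phase plus 2.4 kcal/mol, plus or minus 1.1 kcal/mol, the span's greatest distance from the median; the margin is on the shift alone, not on how true the continuum model is. For the step at hand, 7.0 kcal/mol plus 2.4 kcal/mol gives 9.4 kcal/mol; computed in the conductor-like model of acetonitrile, the barrier is 10.5 kcal/mol, a distance of 1.1 kcal/mol, inside the margin; the barrier in the gas phase, left as it is, lies 3.5 kcal/mol from the value computed in the conductor-like model of acetonitrile.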